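Let us start with what is on the board. In `C[C:4]#[N+:7][S-:3]` a methyl group sits on C4, C4 is triply bonded to N7, and N7 carries S3, with the formal positive charge on N7 and the formal negative charge on S3. The two ends to watch are C4 and S3, with N7 between them. Its partner, `C[C:9]1=[CH:8]CCCC1=O`, is a ring ketone with one carbon-carbon double bond, running from C9 to C8. C9 carries a methyl group and is bonded directly to the carbonyl carbon. C8 carries one hydrogen and a ring methylene group. The two ends of the alkene are plainly not alike.

Now the fork. We have two ends on one side, two ends on the other, and two ways of pairing them. Path 1 joins C4 to C9 and S3 to C8, and its product is `C[C:4]1=[N:7][S:3][C@@H:8]2CCCC(=O)[C@:9]12C`. Path 2 joins C4 to C8 and S3 to C9, and its product is `C[C:4]1=[N:7][S:3][C@:9]2(C)C(=O)CCC[C@H:8]12`. Two bonds form on each path, and a new ring closes through C4, N7, S3, C8 and C9. The alkene bond drops to a single bond. C4-N7, drawn triple in the starting structure, is drawn double in both products. On path 1 the new neighbour of the methyl-bearing carbon C9 is C4; on path 2 it is S3.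

What should we look for before any number? The forecaster reasoned that long bonds to sulfur would suit the substituted carbon C9. The forecaster expected that the stiff C4-C9 bond of path 1 would cost energy beside the methyl group. It reasoned that the accepting orbital of the dipole would be concentrated on C4 and that the donor orbital of the alkene would be largest on C8, and so mistakenly treated C8 as the alkene's nucleophilic end, though the β carbon of an enone is the electrophilic one. The forecaster argued that the main orbital interaction should then join C4 to C8 and that sulfur should close onto C9. The forecaster expected that path 2 would have the lower barrier, and that the gap between the two would be clear.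

Barriers are counted from the separated molecules; unless something else is named they are given in electronic energy, in the gas phase, at ωB97M-V/def2-TZVP//B3LYP-D3(BJ)/def2-SVP. As to the order of the two barriers, the blind forecast that path 2 would have the lower barrier does not hold: the barrier in electronic energy above the separated molecules at ωB97M-V/def2-TZVP//B3LYP-D3(BJ)/def2-SVP in the gas phase on path 2, 9.1 kcal/mol, is higher than that on path 1, 5.3 kcal/mol. The blind forecast of 3.0 kcal/mol for the gap by which path 2 would lie below the other, both barriers taken in electronic energy above the separated molecules at ωB97M-V/def2-TZVP//B3LYP-D3(BJ)/def2-SVP in the gas phase, came out 6.8 kcal/mol too large.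

Now let us walk up to each saddle point and look at the atoms. For what comes next, by bond order is meant the Wiberg bond order in the IAO basis, by charge the IAO charge, at B3LYP-D3(BJ)/def2-SVP. We take path 1 and ask where the two new bonds stand: the optimised structure has 2.29 Å for C4-C9 and 2.51 Å for S3-C8 at the transition state of path 1. We put the same question to the other pairing, and path 2 shows 2.19 Å for C4-C8 and 2.84 Å for S3-C9 at the transition state of path 2. Where along the way do these saddle points stand? The transition state is early in both paths.

Now we set the two paths side by side. Path 1 is favoured over path 2, of the paths computed. In the calculation, the barrier in electronic energy above the separated molecules at ωB97M-V/def2-TZVP//B3LYP-D3(BJ)/def2-SVP in the gas phase of path 1 lies 3.8 kcal/mol below that of path 2. Does the product side tell the paths apart? The reaction energy in electronic energy between the separate, relaxed molecules of the two sides at ωB97M-V/def2-TZVP//B3LYP-D3(BJ)/def2-SVP in the gas phase on path 2, -45.6 kcal/mol, and that on path 1, -45.2 kcal/mol, are about the same.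

We turn to the atoms at the two saddle points. Take C4 to begin with: the charge on C4 at the transition state of path 2, 0.12 e, is more negative than that at the transition state of path 1, 0.15 e. Sulfur comes next, and the charge on S3 at the transition state of path 2, 0.02 e, is more negative than that at the transition state of path 1, 0.05 e. On the alkene carbons, path 1 has C9 with a charge of -0.08 e at the transition state of path 1 and C8 with a charge of -0.11 e. Path 2 has C9 with a charge of -0.01 e at the transition state of path 2 and C8 with a charge of -0.14 e.

We finish on the level that supplied the geometries, where the barrier in electronic energy above the separated molecules at B3LYP-D3(BJ)/def2-SVP in the gas phase on path 2, 3.1 kcal/mol, is higher than that on path 1, 0.9 kcal/mol.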